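`FC(F)(F)c1ccc([N:7]=[N+:4]=[N-:2])cc1.COC(=O)C[C:1]#[CH:6]`

One thing differs between my two reactions: the group on N7. In one it is 4-(trifluoromethyl)phenyl. In the other it is cyanomethyl. I write both out. The 4-(trifluoromethyl)phenyl member is `FC(F)(F)c1ccc([N:7]=[N+:4]=[N-:2])cc1.COC(=O)C[C:1]#[CH:6]>>COC(=O)C[c:1]1[n:7](-c2ccc(C(F)(F)F)cc2)[n:4][n:2][cH:6]1`. The cyanomethyl member is `N#CC[N:7]=[N+:4]=[N-:2].COC(=O)C[C:1]#[CH:6]>>COC(=O)C[c:1]1[n:7](CC#N)[n:4][n:2][cH:6]1`. The alkyne is the same in both, `C#CCC(=O)OC`.

Now I read the atoms. C1 carries the methylene that leads to the ester group. C6 carries a hydrogen. The azide runs N7, N4, N2. N7-C1 forms at one end. N2-C6 forms at the other end. Each product holds a ring of five atoms. The change sits directly on a reacting atom: N7 gains a bond and also carries the varied group. In the aryl group, the trifluoromethyl group stands on the ring carbon opposite the one bonded to N7. In the other group, the cyano group stands on the methylene carbon bonded to N7.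

I have three questions. How high is each barrier? What differs at the transition state? Where does each step end?

I start with the barriers. What follows is electronic energy at ωB97M-V/def2-TZVP on geometries from B3LYP-D3(BJ)/def2-SVP in the gas phase, with each barrier counted from the separated molecules, wherever nothing else is named. The first reaction comes to a barrier of 16.7 kcal/mol in electronic energy above the separated molecules at ωB97M-V/def2-TZVP//B3LYP-D3(BJ)/def2-SVP in the gas phase for the 4-(trifluoromethyl)phenyl member. The second shows a barrier of 15.7 kcal/mol in electronic energy above the separated molecules at ωB97M-V/def2-TZVP//B3LYP-D3(BJ)/def2-SVP in the gas phase for the cyanomethyl member. Side by side, the barrier in electronic energy above the separated molecules at ωB97M-V/def2-TZVP//B3LYP-D3(BJ)/def2-SVP in the gas phase of the 4-(trifluoromethyl)phenyl member lies 1.1 kcal/mol above that of the cyanomethyl member.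

I turn to the transition states. Bond orders are Wiberg bond orders in the IAO basis and charges are IAO charges, at B3LYP-D3(BJ)/def2-SVP. I place each one on the path. The transition state is early in both members.

I take N7-C1 now, the bond with the varied group on one of its atoms, and then N2-C6 at the other end of the azide. How far has each come in the two reactions, how evenly do they change, and what charge sits on N2, C1 and C6? The two members are about the same in the mean share of their change in bond order that the two forming bonds have made, the charge on N2, the charge on C1, the charge on C6 and the synchronicity, all at the transition state.

N7 remains, the atom that holds the varied group. What charge sits there? The charge on N7 at the transition state of the 4-(trifluoromethyl)phenyl member, -0.20 e, is more positive than that at the transition state of the cyanomethyl member, -0.23 e.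

I have one question left. Where does each step end, with the ring closed? The reaction energy in electronic energy between the separate, relaxed molecules of the two sides at ωB97M-V/def2-TZVP//B3LYP-D3(BJ)/def2-SVP in the gas phase for the 4-(trifluoromethyl)phenyl member, -72.5 kcal/mol, is higher than that for the cyanomethyl member, -78.2 kcal/mol.

I look at the barriers once again. The barrier in electronic energy above the separated molecules at B3LYP-D3(BJ)/def2-SVP in the gas phase for the cyanomethyl member, 8.7 kcal/mol, and that for the 4-(trifluoromethyl)phenyl member, 9.3 kcal/mol, are about the same.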